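The step `CC[N+:5](=[CH2:2])[O-:3].COC[CH:1]=[S:8]>>CC[N:5]1[CH2:2][S:8][C@H:1](COC)[O:3]1` has to make two bonds, C2-S8 and O3-C1. In the same step C2-N5 drops to a single bond and S8-C1 drops to a single bond. As drawn, from left to right, this step is a 1,3-dipolar cycloaddition of a nitrone to a thiocarbonyl group. Partner A is `[CH2:2]=[N+:5]([O-:3])CC`, which bears C2, O3 and N5, and partner B is `COC[CH:1]=[S:8]`, which bears C1 and S8. In the drawing, N5 bears the formal positive charge and an ethyl group, O3 bears the formal negative charge, C2 is a methylene end, and C1 carries one hydrogen and a methoxymethyl group. The new links join C2 to S8 and O3 to C1, so the product holds a ring of five atoms: N5, C2, S8, C1 and O3. By bond order is meant the Wiberg bond order in the IAO basis, by charge the IAO charge, at B3LYP-D3(BJ)/def2-SVP. Several questions are open from these structures. How far have the new bonds come at the saddle point? Does the path stop anywhere on the way? Which partner hands electrons to the other? How high is the climb, and where does the step end?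

The optimised saddle point, a structure with a single imaginary frequency of 206i cm-1, is exo, and its two new contacts have lengths of 2.55 Å for C2-S8 and 2.03 Å for O3-C1 at the transition state. The product end of the path has C2-S8 at 1.87 Å at the product end of the path and O3-C1 at 1.44 Å. In terms of bond order, the saddle point shows a C2-S8 bond order of 0.30 at the transition state and an O3-C1 bond order of 0.38. On average the two forming bonds stand at 29% of their change in bond order, and the transition state is early. The remaining bonds of the ring show a C2-N5 bond order of 1.48 at the transition state, an S8-C1 bond order of 1.51 and an N5-O3 bond order of 1.19. As for stops on the way, along the path the bonds change in one stage.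

The orbital energies speak to the direction of electron flow: the gap from the HOMO of partner A to the LUMO of partner B at B3LYP-D3(BJ)/def2-SVP, 3.7 eV, is smaller than the gap from the HOMO of partner B to the LUMO of partner A at B3LYP-D3(BJ)/def2-SVP, 5.5 eV. For the charge itself, partner A has given up 0.13 e of charge at the transition state.

The energies come next. Energies are given in electronic energy at M06-2X/def2-TZVP//B3LYP-D3(BJ)/def2-SVP in the gas phase and a barrier is counted from the separated molecules, unless something else is named. The calculation gives a barrier of -5.4 kcal/mol in electronic energy above the separated molecules at M06-2X/def2-TZVP//B3LYP-D3(BJ)/def2-SVP in the gas phase. Beside it stands a barrier of 3.7 kcal/mol in electronic energy above the complex of the two partners at M06-2X/def2-TZVP//B3LYP-D3(BJ)/def2-SVP in the gas phase. The separated molecules first bind to a complex that lies 9.1 kcal/mol below them; the saddle point lies above that complex and below the separated molecules: hence the minus sign. The step closes with a -35.1 kcal/mol reaction energy in electronic energy between the separate, relaxed molecules of the two sides at M06-2X/def2-TZVP//B3LYP-D3(BJ)/def2-SVP in the gas phase.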